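The 2-fluorophenyl member: `Fc1ccccc1[CH2:7][OH:4].CC(C)[CH:2]=[O:8]>>Fc1ccccc1[CH:7]=[O:4].CC(C)[CH2:2][OH:8]`

The 3-cyanophenyl member: `N#Cc1cccc([CH2:7][OH:4])c1.CC(C)[CH:2]=[O:8]>>N#Cc1cccc([CH:7]=[O:4])c1.CC(C)[CH2:2][OH:8]`

Each of the two reactions drawn here, read from left to right, is an uncatalysed transfer of two hydrogens from an alcohol to a carbonyl group.

What stays the same in both: the carbonyl partner is isobutyraldehyde, with C2 as its carbonyl carbon and O8 as its carbonyl oxygen; C2 also carries an isopropyl group and one hydrogen. The other partner is in each case a primary benzylic alcohol. C7 is its methylene carbon, bonded to a benzene ring, to the hydroxyl oxygen O4 and to two hydrogens, one of which is H7. O4 carries H4. The bond changes read alike for both members. H7-C7 breaks and H7-C2 forms, which puts H7 on the carbonyl carbon. O4-H4 breaks and H4-O8 forms, which puts H4 on the carbonyl oxygen. C7-O4 rises to a double bond and C2-O8 drops to a single bond.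

The one change between the members lies in the aryl group on C7, an atom with a bond that breaks. In the 2-fluorophenyl member a fluorine stands on the ring carbon next to the one bonded to C7. In the 3-cyanophenyl member the cyano group stands on a ring carbon with one ring carbon between it and the one bonded to C7. Neither stands on a reacting atom or next to one. The products are isobutyl alcohol, with C2 now a methylene carbon bearing the hydroxyl oxygen O8, and in each member the ring-substituted benzaldehyde, with C7 as its aldehyde carbon and O4 as its carbonyl oxygen.

Both members' barriers are counted from the separated molecules; gaps of 1.0 kcal/mol or less are left uncalled; every barrier below is computed at B3LYP-D3(BJ)/def2-SVP in the gas phase; both kinds of energy are asked on one set of geometries, optimised at B3LYP-D3(BJ)/def2-SVP, with the harmonic frequencies from there; a free energy here means 298.15 K and an ideal gas at 1 atm for every molecule; the free energy, unlike the electronic energy, counts that two separate molecules give up free motion to reach one saddle point.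

In electronic energy one finds a barrier of 15.7 kcal/mol for the 2-fluorophenyl member and of 16.9 kcal/mol for the 3-cyanophenyl member; between the two lies a gap of 1.2 kcal/mol, the 2-fluorophenyl member being the lower.

For the 2-fluorophenyl member the barrier in free energy is 26.1 kcal/mol, for the 3-cyanophenyl member it is 26.8 kcal/mol: the two lie 0.7 kcal/mol apart, too close to call.

With the change of the kind of energy the 2-fluorophenyl member's barrier moves by +10.4 kcal/mol and the 3-cyanophenyl member's by +9.9 kcal/mol: the gap (the 3-cyanophenyl member's barrier less the 2-fluorophenyl member's) goes from +1.2 kcal/mol to +0.7 kcal/mol and so moves by 0.5 kcal/mol.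

With 250 pairs of 226 reactions of this class counted, the same change of the kind of energy moves a barrier by 9.8 kcal/mol in the median and a pair's gap by 0.5 kcal/mol, sizes without sign; eight of ten gaps move by 0.9 kcal/mol or less; 136 of the pairs have a gap that is called in electronic energy: in free energy the order is kept in 110 of these, turned round in none and too close to call in 26; this pair is one of those counted.

For a further pair of this class, carry the gap over from electronic energy to free energy unchanged and allow 0.9 kcal/mol, which covers eight cases of ten; a barrier by itself moves by 9.8 kcal/mol in the median, at least twice as far as a gap (0.5 kcal/mol); these numbers are on the change of the kind of energy alone, not on how true the harmonic treatment is.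

With 0.5 kcal/mol, the move of this pair's gap lies within the 0.9 kcal/mol that eight of ten keep; the pair's order, called in electronic energy, comes too close to call in free energy.

How often such an estimate holds was counted on some computed cases of the class; for further cases it may hold less often.

Outside that comparison, on the same geometries, the more reliable ωB97M-V/def2-TZVP gives electronic barriers of 25.1 kcal/mol for the 2-fluorophenyl member and 25.8 kcal/mol for the 3-cyanophenyl member.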